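In `[CH2:3]=[S+:1][O-:8]`, sulfur S1 carries two terminal atoms: the methylene carbon C3, joined by a double bond, and the oxygen O8, joined by a single bond. As drawn, S1 bears a formal positive charge and O8 a formal negative charge. In `C/[CH:5]=[CH:4]\c1ccncc1`, the double bond joins C4 and C5. C4 bears a pyridine ring, C5 bears a methyl group, and the two groups stand cis across the double bond.

Two new bonds must form, one at C3 and one at O8, and a ring of five atoms closes: S1, C3, O8, C4 and C5. The alkene can meet the three-atom partner in two orientations. In one, C3-C4 forms and O8-C5 closes the ring, placing the methyl-bearing carbon at oxygen: `[CH2:3]=[S+:1][O-:8].C/[CH:5]=[CH:4]\c1ccncc1>>C[C@@H:5]1[O:8][S:1][CH2:3][C@@H:4]1c1ccncc1`. In the other, C3-C5 forms and O8-C4 closes the ring, placing the methyl-bearing carbon at carbon: `[CH2:3]=[S+:1][O-:8].C/[CH:5]=[CH:4]\c1ccncc1>>C[C@H:5]1[CH2:3][S:1][O:8][C@H:4]1c1ccncc1`. In both, C3-S1 drops to a single bond, and so does C4-C5. Each orientation has an endo and an exo transition state, which makes four paths.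

From the structures alone, the orientation should matter most. The forecaster reasoned that C3 would be the more nucleophilic end of the dipole and would start the bond formation. The forecaster argued that the pyridine ring would make C5 the electrophilic carbon. The forecaster reasoned that a bond from C3 to C5 would leave developing radical or cationic character on C4 and that the pyridine ring would delocalize it, but the cationic part was mistaken: nucleophilic attack at C5 would leave negative charge on C4, which is the charge that this ring stabilizes. The opposite orientation was thought to leave that character on a plain secondary carbon with nothing to stabilize it. Within each orientation, the forecaster reasoned that the two cis groups would press against the bent sulfur centre and its lone pair in the endo approach and that the exo approach would turn them outward. The forecaster judged that any attractive overlap between the pyridine ring and the dipole would be weaker than this repulsion. The forecaster expected that the exo path would have the lower barrier in each pair and that this margin would be smaller than the gap between the orientations. The forecaster judged that both paths with the methyl-bearing carbon at carbon would lie well below both paths with it at oxygen.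

The level is ωB97M-V/def2-TZVP//B3LYP-D3(BJ)/def2-SVP in the gas phase and the energies are given in electronic energy, unless something else is named; a barrier is counted from the separated molecules. The blind forecast that the barriers would rise in the order the exo methyl-bearing carbon at carbon path, the endo methyl-bearing carbon at carbon path, the exo methyl-bearing carbon at oxygen path and the endo methyl-bearing carbon at oxygen path does not hold: in rising order of the barrier in electronic energy above the separated molecules at ωB97M-V/def2-TZVP//B3LYP-D3(BJ)/def2-SVP in the gas phase: the endo methyl-bearing carbon at oxygen path, 19.1 kcal/mol, and the exo methyl-bearing carbon at oxygen path, 19.6 kcal/mol, and the endo methyl-bearing carbon at carbon path, 20.1 kcal/mol, about the same; the exo methyl-bearing carbon at carbon path, 21.7 kcal/mol.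

The two paths with the methyl-bearing carbon at oxygen share their product and carry the names endo and exo: the barrier in electronic energy above the separated molecules at ωB97M-V/def2-TZVP//B3LYP-D3(BJ)/def2-SVP in the gas phase of the exo methyl-bearing carbon at oxygen path and that of the endo methyl-bearing carbon at oxygen path lie 0.5 kcal/mol apart, which counts as about the same. For this pair, the endo methyl-bearing carbon at oxygen path and the exo methyl-bearing carbon at oxygen path lie too close to name a winner. The series as a whole spans a range of 2.6 kcal/mol between the lowest and the highest value of the barrier in electronic energy above the separated molecules at ωB97M-V/def2-TZVP//B3LYP-D3(BJ)/def2-SVP in the gas phase in the series. Across the two orientations, the barrier in electronic energy above the separated molecules at ωB97M-V/def2-TZVP//B3LYP-D3(BJ)/def2-SVP in the gas phase of the endo methyl-bearing carbon at oxygen path lies 2.6 kcal/mol below that of the exo methyl-bearing carbon at carbon path.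

The transition states come next. By bond order is meant the Wiberg bond order in the IAO basis, at B3LYP-D3(BJ)/def2-SVP. With the methyl-bearing carbon at oxygen, the forming bonds are C3-C4 and O8-C5. C3-C4 stands at 37% of its change in bond order at the transition state of the endo methyl-bearing carbon at oxygen path, and O8-C5 stands at 33% of its change in bond order. At the transition state of the endo methyl-bearing carbon at oxygen path, C3-C4 and O8-C5 are about equally far along. The exo path has the same two forming bonds: C3-C4 stands at 37% of its change in bond order at the transition state of the exo methyl-bearing carbon at oxygen path, and O8-C5 stands at 35% of its change in bond order. C3-C4 and O8-C5 are about equally far along at the transition state of the exo methyl-bearing carbon at oxygen path.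

With the methyl-bearing carbon at carbon, the forming bonds are C3-C5 and O8-C4. C3-C5 stands at 43% of its change in bond order at the transition state of the endo methyl-bearing carbon at carbon path, and O8-C4 stands at 22% of its change in bond order. At the transition state of the endo methyl-bearing carbon at carbon path, C3-C5 is further along than O8-C4. The exo path has these two forming bonds as well: C3-C5 stands at 42% of its change in bond order at the transition state of the exo methyl-bearing carbon at carbon path, and O8-C4 stands at 24% of its change in bond order. At the transition state of the exo methyl-bearing carbon at carbon path, O8-C4 is less advanced than C3-C5.

Each path can also be described by one figure for its two forming bonds. In the pair with the methyl-bearing carbon at oxygen, on average the two forming bonds stand at 35% of their change in bond order at the transition state of the endo methyl-bearing carbon at oxygen path, and on average the two forming bonds stand at 36% of their change in bond order at the transition state of the exo methyl-bearing carbon at oxygen path. In the pair with the methyl-bearing carbon at carbon, on average the two forming bonds stand at 32% of their change in bond order at the transition state of the endo methyl-bearing carbon at carbon path, and on average the two forming bonds stand at 33% of their change in bond order at the transition state of the exo methyl-bearing carbon at carbon path.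

The next quantity is the synchronicity. In rising order of the synchronicity at the transition state: the endo methyl-bearing carbon at carbon path, 0.67; the exo methyl-bearing carbon at carbon path, 0.73; the endo methyl-bearing carbon at oxygen path, 0.94, and the exo methyl-bearing carbon at oxygen path, 0.96, about the same. As for the position on the path, the transition state is early in all four paths.

Each of the two products is reached by an endo and an exo path. Now the reaction energies. In rising order of the reaction energy in electronic energy between the separate, relaxed molecules of the two sides at ωB97M-V/def2-TZVP//B3LYP-D3(BJ)/def2-SVP in the gas phase: the endo methyl-bearing carbon at oxygen path, -38.2 kcal/mol, and the exo methyl-bearing carbon at oxygen path, -38.2 kcal/mol, about the same; the endo methyl-bearing carbon at carbon path, -36.5 kcal/mol, and the exo methyl-bearing carbon at carbon path, -36.5 kcal/mol, about the same.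

The same four transition states also have barriers at the level used for the geometries. The calculation has a barrier of 8.2 kcal/mol in electronic energy above the separated molecules at B3LYP-D3(BJ)/def2-SVP in the gas phase on the endo methyl-bearing carbon at oxygen path. Beside it stands a barrier of 8.6 kcal/mol in electronic energy above the separated molecules at B3LYP-D3(BJ)/def2-SVP in the gas phase on the exo methyl-bearing carbon at oxygen path. The other pair has a barrier of 8.4 kcal/mol in electronic energy above the separated molecules at B3LYP-D3(BJ)/def2-SVP in the gas phase on the endo methyl-bearing carbon at carbon path, alongside a barrier of 10.2 kcal/mol in electronic energy above the separated molecules at B3LYP-D3(BJ)/def2-SVP in the gas phase on the exo methyl-bearing carbon at carbon path.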